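Let us put the reactant `[O-]C(=C[N+:4]#[N:1])[NH2:7]` on the board and read what is attached where. N1 is the terminal nitrogen of a diazonium group, triply bonded as drawn to N4, which carries the formal positive charge. N4 hangs on a carbon that is doubly bonded to the next carbon, and that carbon bears two groups: an oxygen with the formal negative charge and the amino nitrogen N7, which holds H7 and one further hydrogen. Now the product, `O=c1c[n:4][nH:1][nH:7]1`. It is a five-membered ring with a carbonyl group, and in it N1 is bonded to both N4 and N7 and carries the former H7.

So the list of changes is short. N7-N1 forms and closes the ring. N1-H7 forms. N7-H7 breaks. The hydrogen moves from one nitrogen to its new neighbour, so the reacting atoms N7, N1 and H7 make a ring of three atoms at the transition state.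

What do we want to know? Where does the transition state lie along the path? How far along are the two bonds to H7 there? And how high is the barrier?

We need conventions in place to start: the level is B3LYP-D3(BJ)/def2-SVP in the gas phase and the energies are given in electronic energy, unless something else is named; a barrier is counted from the minimum at the reactant end of the path. Likewise, the charges are IAO charges and the bond orders are of Wiberg's kind, in the IAO basis. As for the overall form of the path, the path has a single stage.

We begin at the reactant end and look at the distance between the two nitrogens and at where H7 stands. In the calculation, 2% into the stretch of the path in which the bonds change, the electronic energy at B3LYP-D3(BJ)/def2-SVP in the gas phase stands at 25.2 kcal/mol above the minimum at the reactant end of the path; N7-N1 is 2.23 Å long (bond order 0.17), N1-H7 is 2.35 Å long (0.01), N7-H7 is 1.02 Å long (0.90).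

Next we keep our eyes on H7, between its old partner N7 and its new partner N1, and on the ring-closing contact beside it. For the place of the saddle point, the transition state comes at 69% of the stretch of the path in which the bonds change. The optimised path has this point: 69% into the stretch of the path in which the bonds change, the electronic energy at B3LYP-D3(BJ)/def2-SVP in the gas phase stands at 62.3 kcal/mol above the minimum at the reactant end of the path; N7-N1 is 1.82 Å long (bond order 0.68), N1-H7 is 1.19 Å long (0.50), N7-H7 is 1.31 Å long (0.36).

How do the two bonds to the hydrogen compare there? We find that at the transition state, N7-H7 and N1-H7 are about equally far along. And the character of the saddle point as a whole? Here judged by how far the bond changes have come, the transition state is late.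

That leaves the height. The computed path has a 62.3 kcal/mol barrier in electronic energy above the minimum at the reactant end of the path at B3LYP-D3(BJ)/def2-SVP in the gas phase. On the same geometries, the second method yields a 63.3 kcal/mol barrier in electronic energy above the minimum at the reactant end of the path at ωB97M-V/def2-TZVP//B3LYP-D3(BJ)/def2-SVP in the gas phase.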